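Let us begin with what the forecaster could see and what it could not. It had the two structures, the bonds that change, the level, the medium and the question, and it had no number from the calculation. We put the same drawing on the board: `[CH:2]#[N+:5][CH2-:7].C1CC1[CH:4]=[CH2:9]>>C1CC1[C@@H:4]1[CH:2]=[N:5][CH2:7][CH2:9]1`. As drawn, from left to right, this step is a 1,3-dipolar cycloaddition of a nitrile ylide to an alkene. Partner A is `[CH:2]#[N+:5][CH2-:7]`, which bears C2, N5 and C7, and partner B is `[CH2:9]=[CH:4]C1CC1`, which bears C4 and C9.

Let us read the drawing as the forecaster read it. In partner A, C2 bears one hydrogen and a triple bond to N5, and N5 carries the formal positive charge. N5 is also joined to C7, a methylene end with the formal negative charge. In partner B, C4 carries the cyclopropyl group and a double bond to C9, a terminal methylene. Two bonds form, C2-C4 and C7-C9, and C4-C9 drops to a single bond. In the product C2 has a double bond to N5. The drawn product holds a five-membered ring with the cyclopropyl group as its substituent.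

Now we follow the forecaster from the drawing to its guesses. The forecaster reasoned that C7 should be the nucleophilic end of the dipole, which is probably mistaken, since in a simple nitrile ylide that end is usually the nitrile carbon, C2. On that probably mistaken premise, it reasoned that C2 should be the electrophilic end. The forecaster judged this dipole to be among the most reactive of its kind. It expected a low barrier, because the dipole should distort easily and the step should release a great deal of energy. The forecaster thought the cyclopropyl group on C4 would raise that barrier a little. For the new bonds it expected a clear imbalance at the transition state. C7-C9 should be the shorter of the two, since it would link the supposed nucleophilic end to the terminal carbon. C2-C4 should trail, since it would reach the substituted carbon. Both bonds should still be long at that point. The forecaster concluded that so strongly exothermic a step should have an early transition state.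

Now the calculation. Our first stop is the saddle point, which has a single imaginary frequency of 406i cm-1, and the path has a single stage. Within that mode, C2-C4 makes up 45% of the stretching of the two forming bonds in the imaginary mode, and C7-C9 makes up 55% of the stretching of the two forming bonds in the imaginary mode.

Let us take the substituted carbon. The optimised structure has a C2-C4 distance of 2.43 Å at the transition state. The forecast of 2.55 Å for C2-C4 proved 0.12 Å too long, which counts as a hit. At the terminal carbon the saddle point has a C7-C9 distance of 2.43 Å. The forecast of 2.25 Å for C7-C9 proved 0.18 Å too short. Setting the two side by side, C2-C4 at the transition state, 2.43 Å, and C7-C9, 2.43 Å, are about the same. The two new bonds are thus more evenly matched than in the forecaster's guess of a clear imbalance. For scale, the finished ring has a C2-C4 distance of 1.52 Å at the product end of the path and a C7-C9 distance of 1.55 Å.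

How much bonding stands behind those distances? By bond order is meant the Wiberg bond order in the IAO basis, by charge the IAO charge, at B3LYP-D3(BJ)/def2-SVP. The saddle point carries a bond order of 0.24 for C2-C4 at the transition state and a bond order of 0.27 for C7-C9. The bonds of the drawn partners appear there as well, with a bond order of 1.66 for C4-C9 and a bond order of 1.45 for N5-C7. Measured along the whole path, C2-C4 has made 24% of its change in bond order, and C7-C9 has made 27% of its change in bond order. On average the two forming bonds stand at 26% of their change in bond order, and the calculation assigns a synchronicity of 0.96 at the transition state. C7-C9 and C2-C4 are about equally far along at the transition state. The blind forecast that the transition state would be early holds: this is an early transition state.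

We also look at the charge passing between the two molecules. Here partner A has given up 0.07 e of charge at the transition state, and partner B has taken up 0.07 e of charge at the transition state.

That leaves the energy, and we need its convention on the board. Energies are given in electronic energy at ωB97M-V/def2-TZVP//B3LYP-D3(BJ)/def2-SVP in the gas phase and a barrier is counted from the separated molecules, unless something else is named. Across the whole drawing the calculation has a reaction energy of -75.4 kcal/mol between the separate, relaxed molecules of the two sides, in electronic energy at ωB97M-V/def2-TZVP//B3LYP-D3(BJ)/def2-SVP in the gas phase.

For the climb to the saddle point, we write down a barrier that comes to 8.5 kcal/mol above the separated molecules, in electronic energy at ωB97M-V/def2-TZVP//B3LYP-D3(BJ)/def2-SVP in the gas phase. The blind forecast of 7.0 kcal/mol for the barrier in electronic energy above the separated molecules at ωB97M-V/def2-TZVP//B3LYP-D3(BJ)/def2-SVP in the gas phase proved 1.5 kcal/mol too low, which counts as a hit.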